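Fluorine sits twice on the reacting carbon of the first partner: in `[F:5][C:3][F:6]`, F5 and F6 are the two substituents of C3, and C3 carries no other atom. The second partner, `CC(C)(c1cccc(Cl)c1)[C:4]#[CH:9]`, is a terminal alkyne whose triple bond joins C4 and C9. C9 bears one hydrogen atom and has no other neighbour beyond C4. C4 bears a quaternary carbon. That carbon, next to the reacting atom C4, has no hydrogen on it: it carries two methyl groups and a phenyl ring, and the ring has a chlorine atom meta to the point of attachment. The chlorine-bearing ring therefore stands on no reacting atom, and is separated from C4 by the quaternary carbon. Of the reacting atoms, then, C3 bears two fluorine atoms, C9 one hydrogen atom and C4 one carbon substituent, and the two ends of the triple bond differ as drawn. Written as one step, the reaction is `[F:5][C:3][F:6].CC(C)(c1cccc(Cl)c1)[C:4]#[CH:9]>>CC(C)(c1cccc(Cl)c1)[C:4]1=[CH:9][C@@:3]1([F:5])[F:6]`. The step drawn here, read from left to right, is an addition of a singlet carbene to an alkyne (a cyclopropene forms). C3 is the atom shared by both new bonds: C3-C9 forms and C3-C4 forms in the same step. The triple bond C9-C4 drops to a double bond, and this double bond remains in the new ring. No bond breaks as drawn. The bonds F5-C3 and C3-F6 are drawn single on both sides. Counting neighbours gives the same account: C3 goes from two neighbours to four, namely F5, F6, C4 and C9, while C4 and C9 each go from two neighbours to three. The product `CC(C)(c1cccc(Cl)c1)[C:4]1=[CH:9][C@@:3]1([F:5])[F:6]` therefore contains a three-membered ring of C3, C4 and C9. In that ring, C3 still bears F5 and F6 and is bonded to both carbons of the double bond. The hydrogen atom stays on C9, and the quaternary carbon stays on C4 with its two methyl groups and its chlorine-bearing phenyl ring. Every atom of both partners appears in the product.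

At B3LYP-D3(BJ)/def2-SVP in the gas phase: electronic energies, counted from the complex of the two partners; a bond's progress is the share made of its change in Wiberg bond order between the path's two ends. 10.0 kcal/mol is the barrier, -53.4 kcal/mol the reaction energy. The saddle point has C3-C9 at 2.50 Å (bond order 0.35) and C3-C4 at 1.97 Å (bond order 0.40). There the two forming bonds have come 36% of their way on the mean; in its class, 83 steps computed alike, the median is 25% and eight of ten lie between 19% and 36%: this step lies at the upper edge of that span, within a point of its end. Halved at the median of their reaction energies, -66.5 kcal/mol, these steps show a median of 25% at the saddle points of the more downhill half and of 28% in the other half: in this class the bonds have come less far at the saddle points of the more downhill steps; this step is of the less downhill half. Three classes computed alike, in the order of their median reaction energies, each with that median and with the median of how far the bonds have come at its saddle points: this step's own class, 83 steps: -66.5 kcal/mol, 25%; 39 steps of the kind a 1,3-dipolar cycloaddition of a nitrone to an imine: -12.6 kcal/mol, 44%; 528 steps of the kind a [1,5]-sigmatropic hydrogen shift: -3.2 kcal/mol, 49%. On a next step of this step's class allow for 11 points to either side of the class's median: eight of ten or more of its steps lie within that; less far the more downhill that next step is.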